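`COc1ccccc1[C@H:7]1[O:5][C:8](=O)[C:6]1(C)C`

The drawing puts two methyl groups on C6 and, on C7, one hydrogen and an aryl ring with a methoxy group in the ortho position: `COc1ccccc1[C@H:7]1[O:5][C:8](=O)[C:6]1(C)C>>COc1ccccc1[CH:7]=[C:6](C)C.O=[C:8]=[O:5]`. The step drawn here, read from left to right, is a loss of carbon dioxide from a beta-lactone ([2+2] cycloreversion to an alkene).

The reactant `COc1ccccc1[C@H:7]1[O:5][C:8](=O)[C:6]1(C)C` is built around a four-membered ring of C7, O5, C8 and C6. C8 is the carbonyl carbon of the lactone: it bears an oxygen outside the ring by a double bond, and its single bond to the ring oxygen O5 completes the ester. C6 is a quaternary carbon, bonded to C7, C8 and the two methyl groups, with no hydrogen on it. C7 is the one stereocentre of the molecule, bonded to O5, C6, the aryl ring and its hydrogen, which makes this carbon benzylic and also the alkyl end of the ester oxygen. The methoxy group stands on the ring carbon next to the one that bears C7. It takes no part in the bond changes, and neither do the two methyl groups.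

Two bonds of the four-membered ring break: C6-C8 and C7-O5. The ring comes apart into two molecules, one with C6 and C7, the other with C8 and O5. In `COc1ccccc1[CH:7]=[C:6](C)C`, C6-C7 rises to a double bond: C6 keeps its two methyl groups, and C7 keeps its hydrogen and aryl ring. In `O=[C:8]=[O:5]`, O5-C8 rises to a double bond, so C8 now carries two doubly bonded oxygens.

The geometries come from B3LYP-D3(BJ)/def2-SVP; the barriers, electronic energies in the gas phase, count from the reactant at its lowest located minimum. The barrier of this step: 37.2 kcal/mol at B3LYP-D3(BJ)/def2-SVP; 33.8 kcal/mol at B3LYP-D3(BJ)/def2-TZVP; the move, -3.4 kcal/mol. The 167 steps of its class computed alike show -3.1 kcal/mol in the median for that change, eight of ten between -3.9 kcal/mol and -2.3 kcal/mol: this step lies inside that span. In eight of ten or more of these steps the class's median, added to the barrier at B3LYP-D3(BJ)/def2-SVP, gave the barrier at B3LYP-D3(BJ)/def2-TZVP to within 0.8 kcal/mol: on a next step of the class computed alike allow for that much. For this step too the sum came within the allowance: 34.1 kcal/mol, 0.3 kcal/mol from its barrier at B3LYP-D3(BJ)/def2-TZVP; taken as it is, the barrier at B3LYP-D3(BJ)/def2-SVP misses that at B3LYP-D3(BJ)/def2-TZVP by 3.4 kcal/mol; this step is itself among the 167 steps counted. With the geometries unchanged, a better level, ωB97M-V/def2-TZVP, gives this step a barrier of 44.0 kcal/mol.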